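`C[C:7]1=[CH:8][C@H:9]2[CH2:4][CH2:3][C@@H:1]1[C:10]([N+](=O)[O-])=[C:2]2C(F)(F)F`

Two bonds have to break, C9-C4 and C1-C3, and no new bond joins two atoms that were apart, as the reaction drawn here makes plain: `C[C:7]1=[CH:8][C@H:9]2[CH2:4][CH2:3][C@@H:1]1[C:10]([N+](=O)[O-])=[C:2]2C(F)(F)F>>C[c:7]1[cH:1][c:10]([N+](=O)[O-])[c:2](C(F)(F)F)[cH:9][cH:8]1.[CH2:3]=[CH2:4]`. C1 and C9 are the bridgeheads of the reactant, and three bridges run between them. One is C7=C8, with the methyl group on C7. One is C10=C2, with the nitro group on C10 and the trifluoromethyl group on C2. The third is the saturated bridge of C3 and C4.

Cut C9-C4 and C1-C3, and that third bridge leaves as `[CH2:3]=[CH2:4]`, where C3-C4 rises to a double bond. What stays behind is the ring through C1, C7, C8, C9, C2 and C10, now the arene `C[c:7]1[cH:8][cH:9][c:2](C(F)(F)F)[c:10]([N+](=O)[O-])[cH:1]1`. C9-C8, C9-C2, C7-C1 and C1-C10 are drawn single in the reactant, C8-C7 and C10-C2 are drawn double, and all six end up as ring bonds of the arene. The step drawn here, read from left to right, is a retro-Diels-Alder loss of an alkene from a bicyclooctadiene to an arene.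

The saddle point and the minima on both sides were optimised at B3LYP-D3(BJ)/def2-SVP, and every other level here is a single point on those structures. How high is the barrier to losing the bridge? Does the step end above or below the reactant? And how far do those two answers differ from level to level?

Energies are given in electronic energy at B3LYP-D3(BJ)/def2-SVP in the gas phase and a barrier is counted from the reactant at its lowest located minimum, unless something else is named. For the loss of C3 and C4 the calculation has a barrier that comes to 28.9 kcal/mol above the reactant at its lowest located minimum, in electronic energy at B3LYP-D3(BJ)/def2-SVP in the gas phase. The overall change carries a 2.9 kcal/mol reaction energy between the separate, relaxed molecules of the two sides, in electronic energy at B3LYP-D3(BJ)/def2-SVP in the gas phase.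

What happens if only the basis set changes? The next level is B3LYP-D3(BJ)/def2-TZVP. Its single points yield a barrier that comes to 26.8 kcal/mol above the reactant at its lowest located minimum, in electronic energy at B3LYP-D3(BJ)/def2-TZVP//B3LYP-D3(BJ)/def2-SVP in the gas phase. From B3LYP-D3(BJ)/def2-SVP to B3LYP-D3(BJ)/def2-TZVP//B3LYP-D3(BJ)/def2-SVP the barrier, counted from the reactant at its lowest located minimum, falls by 2.1 kcal/mol; both barriers are in electronic energy in the gas phase. For the overall change, the same single points yield a -3.5 kcal/mol reaction energy between the separate, relaxed molecules of the two sides, in electronic energy at B3LYP-D3(BJ)/def2-TZVP//B3LYP-D3(BJ)/def2-SVP in the gas phase.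

And if the basis set stays and the functional changes? Two levels ask this, PBE0-D3(BJ)/def2-SVP and then ωB97X-D/def2-SVP. The first of them yields a barrier that comes to 35.1 kcal/mol above the reactant at its lowest located minimum, in electronic energy at PBE0-D3(BJ)/def2-SVP//B3LYP-D3(BJ)/def2-SVP in the gas phase. From B3LYP-D3(BJ)/def2-SVP to PBE0-D3(BJ)/def2-SVP//B3LYP-D3(BJ)/def2-SVP the barrier, counted from the reactant at its lowest located minimum, rises by 6.2 kcal/mol; both barriers are in electronic energy in the gas phase. Its figure for the overall change is a 13.0 kcal/mol reaction energy between the separate, relaxed molecules of the two sides, in electronic energy at PBE0-D3(BJ)/def2-SVP//B3LYP-D3(BJ)/def2-SVP in the gas phase.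

The second yields a barrier that comes to 37.8 kcal/mol above the reactant at its lowest located minimum, in electronic energy at ωB97X-D/def2-SVP//B3LYP-D3(BJ)/def2-SVP in the gas phase. From B3LYP-D3(BJ)/def2-SVP to ωB97X-D/def2-SVP//B3LYP-D3(BJ)/def2-SVP the barrier, counted from the reactant at its lowest located minimum, rises by 8.9 kcal/mol; both barriers are in electronic energy in the gas phase. Its figure for the overall change is a 10.2 kcal/mol reaction energy between the separate, relaxed molecules of the two sides, in electronic energy at ωB97X-D/def2-SVP//B3LYP-D3(BJ)/def2-SVP in the gas phase. Outside that comparison, ωB97M-V/def2-TZVP, which benchmarks usually find more accurate, gives this step a barrier of 35.3 kcal/mol and a reaction energy of +5.8 kcal/mol on the same geometries. In electronic energy the step is therefore uphill, not downhill.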